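Student: Which bonds change in this step, and what should I allow for on its barrier?

Tutor: Begin with the groups on and next to the reacting atoms, in the reaction as drawn: `CS(=O)(=O)O[B:5](OS(C)(=O)=O)[CH2:4][C:2](C)=[O:1]>>CS(=O)(=O)O[B:5](OS(C)(=O)=O)[O:1][C:2](C)=[CH2:4]`. As drawn, from left to right, this step is a 1,3-shift of boron from carbon to oxygen in an alpha-boryl ketone.

Take the left side atom by atom. B5 has three neighbours: C4 and two oxygen atoms. Each of those oxygen atoms leads to the sulfur of a methanesulfonate group, and that sulfur bears a methyl group and two further oxygen atoms. C4 is a methylene carbon with two hydrogens, and it stands between B5 and the carbonyl carbon C2. C2 bears a methyl group, and its double bond goes to O1. O1 has C2 as its single neighbour. The reacting atoms thus lie in an open chain, B5, C4, C2, O1, and the molecule carries no formal charge.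

Now compare the right side with the left. Four bonds change. B5-O1 forms, a new bond between the two ends of that chain. B5-C4 breaks. C4-C2 rises to a double bond, and C2-O1 drops to a single bond. The two methanesulfonate groups stay on B5, the methyl group stays on C2, and every hydrogen stays on its carbon. In the product, boron bears O1 in the place of C4 and so has three oxygen neighbours. C4 is a methylene end doubly bonded to C2, and C2 carries the methyl group and O1.

On geometries from B3LYP-D3(BJ)/def2-SVP throughout: electronic energies in the gas phase, with barriers from the reactant at its lowest located minimum. The barrier of this step: 16.2 kcal/mol at B3LYP/def2-SVP; 16.2 kcal/mol at B3LYP-D3(BJ)/def2-SVP; the move, 0.0 kcal/mol. Among the 50 steps of its class computed alike the median move is +0.7 kcal/mol; between 0.0 kcal/mol and +1.4 kcal/mol lie eight of ten: this step lies at the lower edge of that span. The barrier at B3LYP/def2-SVP with the class's median added came within 0.7 kcal/mol of the barrier at B3LYP-D3(BJ)/def2-SVP in eight of ten or more of these steps: allow for as much on a next step of the class. This step's own sum, 16.9 kcal/mol, misses its barrier at B3LYP-D3(BJ)/def2-SVP by 0.7 kcal/mol: within the allowance; with nothing added the two barriers lie 0.0 kcal/mol apart; this step is itself among the 50 steps counted.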